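Two bonds have to be made and two double bonds given up in `CC(C)/[CH:2]=[S+:9]/[O-:1].C/[CH:3]=[CH:8]/OC(F)(F)F>>CC(C)[C@@H:2]1[S:9][O:1][C@H:3](C)[C@H:8]1OC(F)(F)F`: C2-C8 forms, O1-C3 forms, C2-S9 drops to a single bond and C8-C3 drops to a single bond.

Start with the sulfur compound `CC(C)/[CH:2]=[S+:9]/[O-:1]`. Its reacting chain runs C2, S9, O1: C2 carries the isopropyl group and one hydrogen, S9 is drawn with a positive charge and a double bond to C2, and O1 is drawn with a negative charge on a single bond to S9. The other partner, `C/[CH:3]=[CH:8]/OC(F)(F)F`, is an alkene. C3 carries a methyl group, C8 carries a trifluoromethoxy group through its oxygen, and each of these two carbons has one hydrogen. Nothing leaves in this reaction: every atom of the two reactants ends up in the product.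

Which end of the alkene goes to which end of the chain? The product `CC(C)[C@@H:2]1[S:9][O:1][C@H:3](C)[C@H:8]1OC(F)(F)F` answers that as drawn. The carbon end C2 bonds to C8, the alkene carbon with the oxygen substituent, and the oxygen end O1 bonds to C3, the alkene carbon with the methyl group. Walk round the ring of the product and you meet C2, S9, O1, C3 and C8, five atoms in all. The product carries no formal charge: S9 and O1 are both drawn neutral. Each of the ring carbons C2, C3 and C8 bears one substituent and one hydrogen, and each is drawn with a defined configuration.

The saddle point on the way there is the endo one, and at it the reacting atoms form a ring of five atoms. What does it cost to reach it?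

Energies are electronic, at B3LYP-D3(BJ)/def2-SVP; the barrier is counted from the complex of the two partners; each number in a solvent rests on single points at the gas-phase geometries and is set against the gas phase; 0.5 kcal/mol or less counts as about the same. For this step the calculation comes to a barrier of 17.7 kcal/mol in the gas phase. Two of the ring carbons end up with the branches of the reactants' ends, the isopropyl group on C2 and the trifluoromethoxy group on C8. In acetonitrile the conductor-like model raises the barrier by 0.1 kcal/mol and SMD lowers it by 0.5 kcal/mol: both count as about the same as in the gas phase. S9 and O1 carry no substituent in the product, only their two ring neighbours. In toluene the conductor-like model raises the barrier by 0.1 kcal/mol and SMD lowers it by 0.3 kcal/mol: both count as about the same as in the gas phase. Acetonitrile and toluene leave the barrier about where the other does, 0.0 kcal/mol apart, both in the conductor-like model. By charge is meant the IAO charge. The labelled atoms are C2, S9 and O1 of the sulfur compound and C3 and C8 of the alkene: at them C2-C8 and O1-C3 form, C2-S9 and C8-C3 each drop to a single bond, and S9-O1 is drawn single on both sides. The labelled atoms bear 0.50 e less charge, whatever its sign, at the transition state than at the reactant end of the path. Of every 100 steps computed alike whose labelled atoms bear over 0.10 e less charge, signs aside, at the transition state, acetonitrile in the conductor-like model lowers the barrier in 31, leaves it about the same in 35 and raises it in 34: this step is one of the 35 with about the same barrier; in SMD acetonitrile leaves this step's barrier about the same. Endo and exo go by the alkene's methyl group here, and not by its ether group.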